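In the reaction `Clc1ccccc1[C:5]#[N+:6][S-:7].CC(C)(C)[C:3]#[CH:2]>>CC(C)(C)[c:3]1[c:5](-c2ccccc2Cl)[n:6][s:7][cH:2]1`, C5 bears a chlorophenyl ring with the chlorine next to the point of attachment and a triple bond to N6, which carries the positive charge and is joined to S7 with the negative charge; C3 bears a tert-butyl group and a triple bond to C2, which bears a hydrogen. C5-C3 forms and S7-C2 forms, which puts the tert-butyl group and the aryl ring on neighbouring atoms of the new ring.

The step drawn here, read from left to right, is a 1,3-dipolar cycloaddition of a nitrile sulfide to an alkyne.

The forecaster reasoned that the dipole would start high in energy and that closing the ring should therefore be strongly downhill. For the barrier, the forecaster reasoned that neither partner would give a strong electronic push and that the cost should lie mainly in bending the two toward each other. It expected some added cost from placing the two substituents on neighbouring carbons.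

For the numbers that follow, the level is ωB97M-V/def2-TZVP//B3LYP-D3(BJ)/def2-SVP in the gas phase and the energies are given in electronic energy, unless something else is named; a barrier is counted from the separated molecules. The calculation places the saddle point at a barrier of 15.0 kcal/mol in electronic energy above the separated molecules at ωB97M-V/def2-TZVP//B3LYP-D3(BJ)/def2-SVP in the gas phase. The blind forecast of 14.0 kcal/mol for the barrier in electronic energy above the separated molecules at ωB97M-V/def2-TZVP//B3LYP-D3(BJ)/def2-SVP in the gas phase came out 1.0 kcal/mol too low, which counts as a hit.

The same saddle point can be quoted in other kinds of energy. With vibrations included, the first entry is a barrier of 15.6 kcal/mol in electronic energy with zero-point energy above the separated molecules at ωB97M-V/def2-TZVP//B3LYP-D3(BJ)/def2-SVP in the gas phase. Enthalpy comes next, with a barrier of 15.4 kcal/mol in enthalpy above the separated molecules at ωB97M-V/def2-TZVP//B3LYP-D3(BJ)/def2-SVP in the gas phase. The harmonic treatment then yields a barrier of 27.8 kcal/mol in free energy (harmonic, 1 atm) above the separated molecules at ωB97M-V/def2-TZVP//B3LYP-D3(BJ)/def2-SVP in the gas phase.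

The treatment of low modes after Grimme places the entropy of each vibration between that of a harmonic oscillator and that of a free rotor, the closer to the rotor the softer the vibration, while zero-point energy and enthalpy stay harmonic. With that treatment the calculation arrives at a barrier of 28.9 kcal/mol in free energy (low modes after Grimme, 1 atm) above the separated molecules at ωB97M-V/def2-TZVP//B3LYP-D3(BJ)/def2-SVP in the gas phase. The standard state comes last: the low-mode treatment gives a barrier of 27.0 kcal/mol in free energy (low modes after Grimme, 1 M) above the separated molecules at ωB97M-V/def2-TZVP//B3LYP-D3(BJ)/def2-SVP in the gas phase, and the harmonic one gives a barrier of 25.9 kcal/mol in free energy (harmonic, 1 M) above the separated molecules at ωB97M-V/def2-TZVP//B3LYP-D3(BJ)/def2-SVP in the gas phase.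

The geometries can also stay fixed while the level changes. The barrier in electronic energy above the separated molecules in the gas phase, always with the saddle point and the minima on both sides as optimised at B3LYP-D3(BJ)/def2-SVP, comes to 11.4 kcal/mol at B3LYP-D3(BJ)/def2-SVP, 11.4 kcal/mol at B3LYP-D3(BJ)/6-31G(d), 16.2 kcal/mol at ωB97X-D/6-311+G(d,p), 17.1 kcal/mol at ωB97X-D/def2-TZVP and 15.0 kcal/mol at ωB97M-V/def2-TZVP. Each of these can be set against the level of the geometry itself. Going from B3LYP-D3(BJ)/def2-SVP to B3LYP-D3(BJ)/6-31G(d)//B3LYP-D3(BJ)/def2-SVP, in electronic energy in the gas phase, moves the barrier, counted from the separated molecules, by 0.1 kcal/mol, which counts as about the same. Going from B3LYP-D3(BJ)/def2-SVP to ωB97X-D/6-311+G(d,p)//B3LYP-D3(BJ)/def2-SVP, in electronic energy in the gas phase, raises the barrier, counted from the separated molecules, by 4.8 kcal/mol. Going from B3LYP-D3(BJ)/def2-SVP to ωB97X-D/def2-TZVP//B3LYP-D3(BJ)/def2-SVP, in electronic energy in the gas phase, raises the barrier, counted from the separated molecules, by 5.7 kcal/mol.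

Going from the gas phase to a conductor-like polarizable continuum model of acetonitrile at B3LYP-D3(BJ)/def2-SVP, in electronic energy, raises the barrier, counted from the separated molecules, by 2.4 kcal/mol; going from the gas phase to the SMD (solvation model based on density) continuum model of acetonitrile at B3LYP-D3(BJ)/def2-SVP, in electronic energy, raises the barrier, counted from the separated molecules, by 3.1 kcal/mol. The second solvent receives the same two treatments: going from the gas phase to a conductor-like polarizable continuum model of toluene at B3LYP-D3(BJ)/def2-SVP, in electronic energy, raises the barrier, counted from the separated molecules, by 1.3 kcal/mol; going from the gas phase to the SMD (solvation model based on density) continuum model of toluene at B3LYP-D3(BJ)/def2-SVP, in electronic energy, raises the barrier, counted from the separated molecules, by 2.7 kcal/mol.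

What remains is where the step leads. The step has a reaction energy in electronic energy between the minima at the two ends of the path at ωB97M-V/def2-TZVP//B3LYP-D3(BJ)/def2-SVP in the gas phase that comes to -76.0 kcal/mol. The same path has a reaction energy in electronic energy between the minima at the two ends of the path at B3LYP-D3(BJ)/def2-SVP in the gas phase that comes to -66.3 kcal/mol. The two sides show a reaction energy in electronic energy between the separate, relaxed molecules of the two sides at ωB97M-V/def2-TZVP//B3LYP-D3(BJ)/def2-SVP in the gas phase that comes to -83.0 kcal/mol. The blind forecast of -63.0 kcal/mol for the reaction energy in electronic energy between the separate, relaxed molecules of the two sides at ωB97M-V/def2-TZVP//B3LYP-D3(BJ)/def2-SVP in the gas phase came out 20.0 kcal/mol too high.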